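How high is the barrier when a copper hydride adds across a terminal alkene? Here is the step, starting from a carbene copper hydride that holds an allylarene side-on: `[CuH:4]<-1(<-[CH2:5]=[CH:3]1Cc1cc(c(OCc2nnn(Cc3ccccc3)c2)cc1)OC)<-[C:2]1N(CCN1c1c(C)cc(cc1C)C)c1c(cc(C)cc1C)C>>[Cu:4](<-[C:2]1N(c2c(C)cc(C)cc2C)CCN1c1c(C)cc(cc1C)C)[C@H:3]([CH3:5])Cc1cc(c(cc1)OCc1nnn(c1)Cc1ccccc1)OC`. The drawing shows an insertion of an alkene into a copper-hydrogen bond that leaves copper on the inner carbon. Read the starting form from the metal outward. Cu4 carries H4, and it holds the alkene side-on through C3 and C5. At the start Cu4 carries a dimesityl imidazolidinylidene carbene. C5 is the terminal methylene of the alkene, and C3 carries a methylene group that leads to an aryl ring. That ring bears a methoxy group and, beside it, an ether arm ending in a benzyl triazole. As drawn, C5-H4 forms, and Cu4-H4 and Cu4-C5 break. In the drawn product, Cu4 sits on C3, now a stereocentre, and C5 is a methyl group that carries the former H4. The carbene stays on Cu4 as C2, and the aryl ether with its benzyl triazole comes through unchanged.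

The drawing leaves some questions open. Which spin state applies? The complex was taken as a singlet throughout. What of the opposite orientation of the alkene? The direction of addition was set by the drawing and not found by the calculation, and the direction with Cu4 on C5 is not told here. What of the triazole and the other groups on the arene? Whether the hydride would take another group of the molecule first was not examined. OrbMol v2 (a neural network potential) produced energies and geometries; OrbMol v2 approximates ωB97M-V/def2-TZVPD; a small network taught at this level on like steps corrected energies and geometries alike.

Take the shape now, beginning with the contacts on the metal. Cu4-H4 is 1.57 Å at the start and 1.61 Å at the transition state. Cu4-C5 passes from 2.04 Å at the start to 2.02 Å at the saddle point. At the saddle point Cu4-C2 is 1.89 Å. Then look at the alkene carbons. C5-H4 reads 1.58 Å at the transition state. C3-C5 runs from 1.38 Å at the start to 1.45 Å in the transition structure. Bond lengths at the end are left out, as too few were checked.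

How high, then, is the barrier? Counting starts at the starting form, with gas-phase electronic energy. The path crosses a saddle point 16.7 kcal/mol above the start. The barrier belongs to a single starting conformer. That saddle point costs 31.1 kcal/mol for the reverse step. The step ends 14.4 kcal/mol below its start. The electronic energies contain no zero-point energy, and a hydrogen moves in this step. The earlier and later steps of the cycle were not computed.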